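Let us start with what is on the board. We have `C[C:5]([CH:9]=[CH2:2])=[CH2:7]`, where C5 carries a methyl group and stands next to C9, and where C2 and C7 are methylene ends. The other molecule, `C[C:1](C(=O)C(F)(F)F)=[CH2:3]`, has a methyl group and a trifluoroacetyl group on C1, and C3 is a methylene end. Across the arrow stands `C[C:5]1=[CH:9][CH2:2][CH2:3][C@:1](C)(C(=O)C(F)(F)F)[CH2:7]1`.

Reading the product, we see that C2-C3 forms and C7-C1 forms, so a six-membered ring closes. In that ring C9-C5 rises to a double bond, while C2-C9, C5-C7 and C3-C1 each drop to a single bond.

As drawn, from left to right, this step is a Diels-Alder reaction.

The saddle point and the minima on both sides are optimised at B3LYP-D3(BJ)/def2-SVP in the gas phase. At the saddle point the reacting atoms form a ring of six atoms, and the shape is exo, with the trifluoroacetyl carbonyl group s-cis to the C3-C1 double bond. Every other level on our board is a single point on those geometries. How far does the barrier differ from one level to another, and in which direction? How high does it stand at each level? And what of the reaction energy?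

We settle the convention now: unless something else is named, barriers are counted from the separated molecules and given in electronic energy, in the gas phase, at B3LYP-D3(BJ)/def2-SVP.

Let us take the shifts in turn. We begin by keeping the functional and changing the basis set: going from B3LYP-D3(BJ)/def2-SVP to B3LYP-D3(BJ)/6-31G(d)//B3LYP-D3(BJ)/def2-SVP, in electronic energy in the gas phase, moves the barrier, counted from the separated molecules, by 0.6 kcal/mol: the two values count as about the same. Staying with that functional, we try another basis set: going from B3LYP-D3(BJ)/def2-SVP to B3LYP-D3(BJ)/def2-TZVP//B3LYP-D3(BJ)/def2-SVP, in electronic energy in the gas phase, raises the barrier, counted from the separated molecules, by 4.6 kcal/mol. Now we turn to a second functional, and its first basis set is one we have already met: going from B3LYP-D3(BJ)/def2-SVP to M06-2X/6-31G(d)//B3LYP-D3(BJ)/def2-SVP, in electronic energy in the gas phase, raises the barrier, counted from the separated molecules, by 3.2 kcal/mol. With that functional we then take one further basis set: going from B3LYP-D3(BJ)/def2-SVP to M06-2X/6-311+G(d,p)//B3LYP-D3(BJ)/def2-SVP, in electronic energy in the gas phase, raises the barrier, counted from the separated molecules, by 5.2 kcal/mol.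

Now the barriers themselves, in the same order. We begin at the level of the geometries, with a barrier of 9.4 kcal/mol in electronic energy above the separated molecules at B3LYP-D3(BJ)/def2-SVP in the gas phase. Next on the board stands a barrier of 8.8 kcal/mol in electronic energy above the separated molecules at B3LYP-D3(BJ)/6-31G(d)//B3LYP-D3(BJ)/def2-SVP in the gas phase. Then the calculation gives a barrier of 14.0 kcal/mol in electronic energy above the separated molecules at B3LYP-D3(BJ)/def2-TZVP//B3LYP-D3(BJ)/def2-SVP in the gas phase. We write beneath it a barrier of 12.6 kcal/mol in electronic energy above the separated molecules at M06-2X/6-31G(d)//B3LYP-D3(BJ)/def2-SVP in the gas phase. The column closes with a barrier of 14.6 kcal/mol in electronic energy above the separated molecules at M06-2X/6-311+G(d,p)//B3LYP-D3(BJ)/def2-SVP in the gas phase.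

And the relaxed molecules on the two sides of the arrow, what separates them at each of these levels? Our new column opens with a reaction energy of -44.6 kcal/mol in electronic energy between the separate, relaxed molecules of the two sides at B3LYP-D3(BJ)/def2-SVP in the gas phase. Beneath it stands a reaction energy of -44.3 kcal/mol in electronic energy between the separate, relaxed molecules of the two sides at B3LYP-D3(BJ)/6-31G(d)//B3LYP-D3(BJ)/def2-SVP in the gas phase. Then we have a reaction energy of -35.3 kcal/mol in electronic energy between the separate, relaxed molecules of the two sides at B3LYP-D3(BJ)/def2-TZVP//B3LYP-D3(BJ)/def2-SVP in the gas phase. The next entry is a reaction energy of -50.5 kcal/mol in electronic energy between the separate, relaxed molecules of the two sides at M06-2X/6-31G(d)//B3LYP-D3(BJ)/def2-SVP in the gas phase. We finish the column with a reaction energy of -45.5 kcal/mol in electronic energy between the separate, relaxed molecules of the two sides at M06-2X/6-311+G(d,p)//B3LYP-D3(BJ)/def2-SVP in the gas phase.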